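The aryl azide `Clc1ccc([N:1]=[N+:2]=[N-:6])cc1` carries a chloroaryl ring on N1, the nitrogen at one end of its three-nitrogen chain; N2 stands in the middle, and N6 at the other end bears no substituent. The alkene `C/[CH:4]=[CH:5]\CC#N` has its double bond between C4 and C5. C4 bears a methyl group, C5 bears a cyanomethyl group, and the two groups are drawn cis across the double bond. The cyano group stands one saturated carbon away from C5, and neither substituent is conjugated with the double bond.

Each end of the azide chain must find a carbon, and the alkene offers two, so a fork opens. Path 1 is `Clc1ccc([N:1]=[N+:2]=[N-:6])cc1.C/[CH:4]=[CH:5]\CC#N>>C[C@H:4]1[N:1](c2ccc(Cl)cc2)[N:2]=[N:6][C@H:5]1CC#N`: N1-C4 forms and N6-C5 forms. Path 2 is `Clc1ccc([N:1]=[N+:2]=[N-:6])cc1.C/[CH:4]=[CH:5]\CC#N>>C[C@H:4]1[N:6]=[N:2][N:1](c2ccc(Cl)cc2)[C@H:5]1CC#N`: N1-C5 forms and N6-C4 forms. On both paths C4-C5 drops to a single bond, and N1-N2 drops to a single bond as well. The products are the five-membered rings `C[C@@H]1[C@H](CC#N)N=NN1c1ccc(Cl)cc1` and `C[C@H]1N=NN(c2ccc(Cl)cc2)[C@H]1CC#N`. These two rings differ in which substituent stands next to the aryl-bearing nitrogen: the methyl group on path 1, the cyanomethyl group on path 2.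

The forecaster reasoned that the two alkene carbons would be electronically close. It thought that the cyano group would exert only a weak inductive pull through one saturated carbon. The forecaster expected the aryl ring to be the largest group at the forming ring. The alkene substituent on the carbon bonded to N1 would sit closest to that aryl ring. Path 1 would place the small methyl group there and send the longer cyanomethyl arm toward N6, while path 2 would bring the cyanomethyl group alongside the ring. The forecaster judged that this contrast would outweigh the electronic effect. The forecaster supposed that a mild electronic pull of N1 toward C5 should point toward path 2 and should cancel part of the contrast, but that premise is probably mistaken: the usual polarity would draw the nucleophilic N1 toward C4. The forecaster expected that path 1 would have the lower barrier and that the gap would be small.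

Here the level is ωB97M-V/def2-TZVP//B3LYP-D3(BJ)/def2-SVP in the gas phase, energies are told in electronic energy and a barrier is measured from the separated molecules, save where something else is named. As to the two barriers, the blind forecast that path 1 would have the lower barrier holds: the barrier in electronic energy above the separated molecules at ωB97M-V/def2-TZVP//B3LYP-D3(BJ)/def2-SVP in the gas phase on path 1, 18.0 kcal/mol, is lower than that on path 2, 19.1 kcal/mol. The blind forecast of 1.2 kcal/mol for the gap by which path 1 would lie below the other, both barriers taken in electronic energy above the separated molecules at ωB97M-V/def2-TZVP//B3LYP-D3(BJ)/def2-SVP in the gas phase, came out 0.1 kcal/mol too large, which counts as a hit.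

Each path runs through a transition state in which the reacting atoms form a ring of five atoms. The bond orders are of Wiberg's kind, in the IAO basis, at B3LYP-D3(BJ)/def2-SVP. How far have the new bonds come at these saddle points? N1-C4 has covered 30% of the way to its product bond order at the transition state of path 1, and N6-C5 has covered 37% of the way to its product bond order. Path 2 pairs the nitrogens with the opposite carbons: N1-C5 has covered 32% of the way to its product bond order at the transition state of path 2, and N6-C4 has covered 40% of the way to its product bond order. As for position, the transition state is early in both paths. Setting the two pairs of forming bonds side by side, the two paths are about the same in the mean share of their change in bond order that the two forming bonds have made and the synchronicity, all at the transition state.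

The two barriers can now be weighed against each other. Path 1 is favoured over path 2, of the paths computed. Between the two saddle points, the barrier in electronic energy above the separated molecules at ωB97M-V/def2-TZVP//B3LYP-D3(BJ)/def2-SVP in the gas phase of path 2 lies 1.1 kcal/mol above that of path 1. For the two ring products, the reaction energy in electronic energy between the separate, relaxed molecules of the two sides at ωB97M-V/def2-TZVP//B3LYP-D3(BJ)/def2-SVP in the gas phase on path 1, -32.5 kcal/mol, and that on path 2, -31.9 kcal/mol, are about the same. The calculation also has both barriers at the level of the geometries: the barrier in electronic energy above the separated molecules at B3LYP-D3(BJ)/def2-SVP in the gas phase on path 1, 11.6 kcal/mol, and that on path 2, 12.2 kcal/mol, are about the same.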